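Let us start with what is drawn on the board. The diene `[CH2:6]=[CH:2][C:3](=[CH2:8])S(C)(=O)=O` runs C8, C3, C2, C6, and the methylsulfonyl group sits on C3, an inner carbon, while both ends, C8 and C6, are plain methylene carbons. The dienophile `[CH2:5]=[C:7](Cl)C=O` has its double bond between C5 and C7. C5 is a methylene end, and C7 bears the chlorine and the aldehyde group. In the product `CS(=O)(=O)[C:3]1=[CH:2][CH2:6][C@@:7](Cl)(C=O)[CH2:5][CH2:8]1` two new bonds appear: C6-C7 forms and C8-C5 forms. C2-C3 rises to a double bond, while C6-C2, C3-C8 and C7-C5 each become single. The reacting atoms make a ring of six atoms at the saddle point, and the arrangement we are looking at is exo, with the aldehyde's carbonyl group s-cis to the C7-C5 double bond.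

What would one say before any number? The forecaster reasoned that both partners are electron-poor, so that the usual help from a donor diene meeting an acceptor dienophile should be missing. It reasoned that bonding to C7, which ends up with four non-hydrogen neighbours, would add further cost, and the barrier was expected to lie above that of a simple activated case. For the reaction energy, the forecaster argued that trading two pi bonds for two sigma bonds should release energy, and that the quaternary centre and the lost conjugation of the aldehyde would take some of that back.

Now we need a convention: unless something else is named, an energy here is an electronic energy at ωB97M-V/def2-TZVP on geometries from B3LYP-D3(BJ)/def2-SVP in the gas phase, and a barrier is counted from the separated molecules. For this saddle point the calculation finds a 14.2 kcal/mol barrier in electronic energy above the separated molecules at ωB97M-V/def2-TZVP//B3LYP-D3(BJ)/def2-SVP in the gas phase. On the height of the climb, the blind forecast of 24.0 kcal/mol for the barrier in electronic energy above the separated molecules at ωB97M-V/def2-TZVP//B3LYP-D3(BJ)/def2-SVP in the gas phase came out 9.8 kcal/mol too high. The blind forecast of -35.0 kcal/mol for the reaction energy in electronic energy between the separate, relaxed molecules of the two sides at ωB97M-V/def2-TZVP//B3LYP-D3(BJ)/def2-SVP in the gas phase came out 17.6 kcal/mol too high.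

That was one way of quoting the barrier, and we can walk through the other kinds of energy. With the vibrations in their ground state, going from electronic energy to electronic energy with zero-point energy at B3LYP-D3(BJ)/def2-SVP in the gas phase raises the barrier, counted from the separated molecules, by 1.6 kcal/mol. The thermal step comes next: going from electronic energy to enthalpy at B3LYP-D3(BJ)/def2-SVP in the gas phase raises the barrier, counted from the separated molecules, by 1.1 kcal/mol. The free energy of activation is the difference in Gibbs energy between the saddle point and the starting molecules, with enthalpy and entropy both counted at a chosen temperature and standard state. On our board, going from electronic energy to free energy (harmonic, 1 atm) at B3LYP-D3(BJ)/def2-SVP in the gas phase raises the barrier, counted from the separated molecules, by 14.4 kcal/mol. Written out as a height, we have a 28.6 kcal/mol barrier in free energy (harmonic, 1 atm) above the separated molecules at ωB97M-V/def2-TZVP//B3LYP-D3(BJ)/def2-SVP in the gas phase. If we treat the softest vibrations differently, we get a 29.6 kcal/mol barrier in free energy (low modes after Grimme, 1 atm) above the separated molecules at ωB97M-V/def2-TZVP//B3LYP-D3(BJ)/def2-SVP in the gas phase. Finally we change the standard state and keep the harmonic treatment, and the same saddle point is quoted as a 26.7 kcal/mol barrier in free energy (harmonic, 1 M) above the separated molecules at ωB97M-V/def2-TZVP//B3LYP-D3(BJ)/def2-SVP in the gas phase.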